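Which bonds change in `COC(=O)[c:4]1c(=O)o[cH:2][cH:8][cH:6]1.c1coc([CH:7]=[CH2:9])n1>>COC(=O)[C@@:4]12C(=O)O[C@@H:2]([CH:8]=[CH:6]1)[C@H:7](c1ncco1)[CH2:9]2`, and how high is the barrier to that change?

As drawn, from left to right, this step is a Diels-Alder reaction of a 2-pyrone with an alkene.

Two bonds have to be made, C4-C9 and C2-C7, and none has to be broken outright. C4 and C2 are the two ends of the diene inside the pyrone, and C9 and C7 are the two carbons of the vinyl group. The six-membered pyrone ring runs C4, C6, C8, C2, then the ring oxygen, then the lactone carbonyl carbon, which closes back onto C4. As drawn, C4-C6 and C8-C2 are the double bonds of the diene, and C6-C8 is the single bond between them. In this step C4-C6 drops to a single bond, C8-C2 drops to a single bond, C6-C8 rises to a double bond, and C9-C7 drops to a single bond.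

Now for what sits at the reacting atoms. C4 bears the methyl ester group and is also bonded to the lactone carbonyl carbon. C2 bears one hydrogen and the ring oxygen. On the other molecule, C9 is a methylene end with two hydrogens, and C7 bears one hydrogen and the oxazole ring, attached through the ring carbon between its oxygen and nitrogen.

The product has a new six-membered carbon ring, C4, C9, C7, C2, C8, C6, and the lactone link of carbonyl and oxygen now bridges C4 and C2 across it. C4 now bears four carbons, and C2 bears C7 in addition to its hydrogen and oxygen. The product is drawn with a defined configuration at C4, C2 and C7.

Both barriers count from the separated molecules, at B3LYP-D3(BJ)/def2-SVP in the gas phase, with geometries and harmonic frequencies of that level; in this class two molecules meet at the saddle point. The energy that vibrations keep at absolute zero, the zero-point energy, differs between starting point and saddle point: that difference is added. A correction of +1.4 kcal/mol leads from 14.3 kcal/mol in electronic energy to 15.7 kcal/mol with zero-point energy. 34 reactions of the class are counted: their median correction is +1.5 kcal/mol, and four of five run from +1.3 kcal/mol to +1.7 kcal/mol. For a further reaction of the class: its electronic barrier plus 1.5 kcal/mol, margin 0.2 kcal/mol: enough in at least four of five counted reactions. Here: 15.8 kcal/mol by the sum, 15.7 kcal/mol by the calculation: 0.1 kcal/mol apart, inside the margin.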